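The bonds to make and break carry their atom labels in `N[CH2:4][CH2:2][OH:5].CC(C)[C:9](=[O:3])[NH2:6]>>[O:5]=[CH2:2].CC(C)[C:9]([OH:3])([NH2:6])[CH2:4]N`. The steps classed with this one are steps that start from two molecules, taken from a public data set and computed anew; they share one pattern of bonds with it: a carbon-carbon bond forms, a hydrogen-oxygen bond forms, a carbon-carbon bond breaks, a hydrogen-oxygen bond breaks, a carbon-oxygen single bond becomes a double bond and a carbon-oxygen double bond becomes a single bond. In the steps of one class the same bonds change and the same ones share an atom; the members have at most 10 non-hydrogen atoms.

Here the two partners are ethanolamine and isobutyramide, an amino alcohol and a primary amide. In ethanolamine, C4 is a methylene carbon that carries an amino group, and C2 is the methylene carbon bonded to it. C2 carries the hydroxyl oxygen O5, with H5 on that oxygen. In the amide, C9 is the carbonyl carbon: it bears the isopropyl group, the amide nitrogen N6 and the doubly bonded oxygen O3. Two bonds form and two break. C9-C4 is the new carbon-carbon bond, made at the carbonyl carbon of the amide. C2-C4 is the carbon-carbon bond that is lost, and this cuts the ethanolamine chain in two. O5-H5 breaks and O3-H5 forms, which carries H5 from the alcohol oxygen to the amide oxygen. C2-O5 rises to a double bond, and C9-O3 drops to a single bond. At the saddle point six of the seven named atoms form a ring, and the amide nitrogen N6 lies outside it. One product is formaldehyde, made from C2 and O5. The other is a new amino alcohol: C9 now bears a hydroxyl group through O3, an amino group through N6, the isopropyl group and an aminomethyl group through C4.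

Geometries from B3LYP-D3(BJ)/def2-SVP; on them electronic energies in the gas phase, barriers from the separated molecules. At B3LYP-D3(BJ)/def2-SVP this step's barrier is 69.7 kcal/mol, at ωB97M-V/def2-TZVP 80.5 kcal/mol: a move by +10.8 kcal/mol. That move has a median of +9.9 kcal/mol in its class (119 steps computed alike) and runs from +7.4 kcal/mol to +12.7 kcal/mol in eight of ten: this step lies inside that span. What to allow for on a next step of this class computed alike: 2.8 kcal/mol around the barrier at B3LYP-D3(BJ)/def2-SVP with the class's median added, as in eight of ten or more of these steps. If nothing is added, this step's barrier at B3LYP-D3(BJ)/def2-SVP is 10.8 kcal/mol off the one at ωB97M-V/def2-TZVP; the class's median added gives a sum of 79.6 kcal/mol, 0.9 kcal/mol away: within the allowance. The 119 steps counted include this step.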